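`[CH2:4]=[CH:9][CH:3]=[CH2:2].C[N:6]=[O:8]>>C[N:6]1[CH2:4][CH:9]=[CH:3][CH2:2][O:8]1`

`Br/[CH:4]=[CH:9]/[CH:3]=[CH2:2].C[N:6]=[O:8]>>C[N:6]1[C@H:4](Br)[CH:9]=[CH:3][CH2:2][O:8]1`

The two reactions shown share their class: either one, taken from left to right as drawn, is a hetero-Diels-Alder reaction of a diene with a heterodienophile.

A single group separates the two reactions: C4 bears a hydrogen atom in the hydrogen member and a bromine atom in the bromo member. The left-hand side of each holds a diene, the chain C4-C9-C3-C2, and nitrosomethane, whose nitrogen N6 carries the methyl group and is double-bonded to O8. The right-hand side of each holds one molecule, a six-membered ring of N6, C4, C9, C3, C2 and O8. Two new bonds close this ring: C4-N6 forms and C2-O8 forms. C4-C9, C3-C2 and N6-O8 each drop to a single bond. C9-C3 rises to a double bond. The bromine stands directly on C4, an atom whose bonds change, on both sides: on the left at the end of the diene, on the right on the ring carbon bonded to N6.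

A difference of 1.0 kcal/mol or less is too close to call; above that, the lower reaction energy is the more negative or less positive one; a reaction energy is, for both members, the difference between the separate, relaxed molecules of the two sides, left-hand side subtracted from right-hand side; the same structures, optimised at B3LYP-D3(BJ)/def2-SVP, are used for both kinds of energy, and the harmonic frequencies come from that level; the reaction energies compared come from the single level B3LYP-D3(BJ)/def2-SVP, for the gas phase; a molecule's zero-point-corrected energy takes in, beside the electronic energy, the energy that its harmonic vibrations keep at absolute zero. In electronic energy the reaction energy of the hydrogen member is -36.1 kcal/mol and that of the bromo member -43.6 kcal/mol: a difference of 7.5 kcal/mol, and the bromo member lies lower. In the zero-point-corrected energy the hydrogen member shows a reaction energy of -30.3 kcal/mol, the bromo member one of -37.8 kcal/mol; the bromo member's reaction energy is the lower of the two, by 7.5 kcal/mol. The bromo member's reaction energy less the hydrogen member's equals the energy of an exchange on paper, in which the bromo member's reaction runs forwards and the hydrogen member's backwards. As the kind of energy changes, the hydrogen member's reaction energy shifts by +5.8 kcal/mol, the bromo member's by +5.8 kcal/mol; the difference is -7.5 kcal/mol both times: unchanged to the tenth. Within the class (479 counted pairs from 470 reactions), the median sizes are 5.2 kcal/mol for the shift of a reaction energy and 0.2 kcal/mol for the change of a difference; in eight pairs out of ten the change stays at 0.4 kcal/mol or less; ranking is possible in electronic energy for 337 pairs: in the zero-point-corrected energy the ranking comes out the same in 329, opposite in none, too close to call in 8; this pair was itself counted. In the case of one more pair from this class, take the difference in the zero-point-corrected energy to be its value in electronic energy: within 0.4 kcal/mol of that value eight times out of ten; the lower member stays the lower in 329 of 337 pairs that can be ranked; one reaction energy alone shifts by 5.2 kcal/mol in the median, at least double the 0.2 kcal/mol of a difference; the 0.4 kcal/mol reflects how the differences scatter, not how accurate the harmonic treatment is. In this pair the difference is the same to the tenth at both settings, within the rule's 0.4 kcal/mol; the bromo member stays the lower member, in electronic energy and in the zero-point-corrected energy.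

How often such an estimate holds was counted on some computed cases of the class; for further cases it may hold less often.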